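Student: In the four-membered ring of `C[CH:7]1[O:2][CH:6](N)[NH:9]1`, which of the two ring bonds gives way, and how high is the climb to `[H]/N=C/N` and `CC=O`?

Tutor: Begin with what the drawing shows. The ring holds four atoms: C7, O2, C6 and N9. C7 carries a methyl group and sits between O2 and N9. C6 carries an amino group and also sits between O2 and N9, so C6 has two nitrogen neighbours and one oxygen neighbour. N9 keeps its own hydrogen throughout. To reach the products, C7-N9 breaks and C6-O2 breaks. C7-O2 rises to a double bond in the aldehyde, and C6-N9 rises to a double bond in the other fragment. The reacting atoms form a ring of four atoms at the transition state.

What would one expect from these structures alone? The forecaster reasoned that stretching the bond between C6 and O2 would leave positive character on a carbon supported by two nitrogen lone pairs. It reasoned that the other cleavage would leave C7 supported by a single oxygen, which it thought a less comfortable split of charge. The forecaster concluded that the carbon-oxygen bond should go ahead of the carbon-nitrogen bond. The forecaster pictured a path through one saddle that would run in two stages, the carbon-oxygen stretch and then the carbon-nitrogen cleavage. It expected the transition state to be central, since the charge-separated arrangement should form ahead of the second cleavage. For the height, the forecaster thought that the support from the two nitrogens would bring down the cost of opening a ring bond.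

Now to the calculation, with two conventions. For the energies, the level is B3LYP-D3(BJ)/def2-SVP in the gas phase and the energies are given in electronic energy, unless something else is named; a barrier is counted from the minimum at the reactant end of the path. For the bonds, bond orders are Wiberg bond orders in the IAO basis.

How high is the top of the path? The calculation gives a barrier of 32.7 kcal/mol in electronic energy above the minimum at the reactant end of the path at B3LYP-D3(BJ)/def2-SVP in the gas phase. On the same geometries it also gives a barrier of 36.2 kcal/mol in electronic energy above the minimum at the reactant end of the path at ωB97M-V/def2-TZVP//B3LYP-D3(BJ)/def2-SVP in the gas phase. On the height, the blind forecast of 37.0 kcal/mol for the barrier in electronic energy above the minimum at the reactant end of the path at B3LYP-D3(BJ)/def2-SVP in the gas phase came out 4.3 kcal/mol too high.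

Where on the path does that top stand? The calculation finds that the transition state lies at 29% of the stretch of the path in which the bonds change. On its position, the blind forecast that the transition state would be central holds: judged by how far the bond changes have come, the transition state is central.

Past the top, look at both breaking ring bonds side by side and compare their lengths and bond orders. The calculation finds that at 51% of the stretch of the path in which the bonds change the electronic energy at B3LYP-D3(BJ)/def2-SVP in the gas phase is 15.4 kcal/mol above the minimum at the reactant end of the path, with C7-N9 at 1.75 Å (bond order 0.50), C6-O2 at 2.45 Å (0.05). On the sequence, the blind forecast that C6-O2 would change before C7-N9 along the path holds: along the path C7-N9 lags behind C6-O2.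

Does the path pause between the two cleavages? On its shape, the forecast that the path would run in two stages does not hold: the path runs in one stage.

Finally, look at the product end, where the two fragments stand apart and the question is what remains between them. The calculation finds that at 98% of the stretch of the path in which the bonds change the electronic energy at B3LYP-D3(BJ)/def2-SVP in the gas phase is -8.2 kcal/mol above the minimum at the reactant end of the path, with C7-N9 at 2.43 Å (bond order 0.10), C6-O2 at 3.00 Å (0.01).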